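The bonds to be made and broken in `c1cc([C:9]2=[CH:1]CCC[C@H:8]2[N:6]=[N+:4]=[N-:7])ccn1>>c1cc([C:9]2=[CH:8]CCC[C@@H:1]2[N:7]=[N+:4]=[N-:6])ccn1` are N7-C1, which forms, and N6-C8, which breaks. The step drawn here, read from left to right, is a [3,3]-sigmatropic shift of an allylic azide (Winstein rearrangement). The two sides of this step are mirror images of one molecule, which a drawing without stereo marks does not show: the step is degenerate.

The reactant is a six-membered carbocycle with one ring double bond, between C9 and C1. Three methylene groups link C1 to C8, and a single bond from C8 to C9 closes the ring. C9 carries no hydrogen; its substituent is a pyridine ring, joined through the ring carbon opposite the pyridine nitrogen. C1 carries one hydrogen. C8 carries one hydrogen and the azide group, and it is the stereocentre of the reactant. The azide is a chain of three nitrogen atoms: N6 is attached to C8, N4 in the middle bears the formal positive charge, and the terminal N7 bears the formal negative charge. The atoms taking part make up an open chain in the drawing, N7, N4, N6, C8, C9, C1, and the new bond joins its two ends.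

In the product, C8-C9 rises to a double bond and C9-C1 drops to a single bond. C8 is now a doubly bonded ring carbon with its one hydrogen. C1 is the new stereocentre and bears its hydrogen and the azide group, attached through N7, while N6 is the terminal nitrogen with the formal negative charge.

Geometries from B3LYP-D3(BJ)/def2-SVP; on them electronic energies in the gas phase, barriers from the reactant at its lowest located minimum. The barrier of this step: 24.0 kcal/mol at B3LYP-D3(BJ)/def2-SVP; 21.7 kcal/mol at B3LYP-D3(BJ)/def2-TZVP; the move, -2.3 kcal/mol. In its class 141 steps are computed alike, median move -2.2 kcal/mol; the middle eight tenths reach from -2.7 kcal/mol to -1.6 kcal/mol: this step lies inside that span. For a next step computed alike, put the B3LYP-D3(BJ)/def2-TZVP barrier at the B3LYP-D3(BJ)/def2-SVP barrier plus the class's median, allowance 0.6 kcal/mol: eight of ten or more of the counted steps lay inside. With no median added, this step's two barriers, 24.0 kcal/mol and 21.7 kcal/mol, are 2.3 kcal/mol apart; the median puts the sum at 21.8 kcal/mol, a distance of 0.1 kcal/mol: within the allowance. This step does not belong to the 141 steps counted.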